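The diene `Cl[C:2]1=[CH:8][CH:3]=[CH:9]C1` is a five-membered carbocycle whose two double bonds, C2-C8 and C3-C9, are joined through C8-C3. C2 carries the chlorine atom and is bonded to the ring methylene group; C9, at the other end of the diene, carries a hydrogen and is bonded to the same methylene group. The partner `C=C[CH:7]=[O:1]` holds an aldehyde group, C7-O1, with a vinyl group on C7. In the labelled reaction `Cl[C:2]1=[CH:8][CH:3]=[CH:9]C1.C=C[CH:7]=[O:1]>>C=C[C@@H:7]1[C@:2]2(Cl)C[C@@H:9]([CH:3]=[CH:8]2)[O:1]1` it is the carbonyl group that adds, while the vinyl group stays as a substituent on C7 of the product `C=C[C@H:7]1[O:1][C@@H:9]2[CH:3]=[CH:8][C@@:2]1(Cl)C2`. C2-C7 forms and C9-O1 forms. C2-C8 drops to a single bond, C3-C9 drops to a single bond, and C7-O1 drops to a single bond. C8-C3 rises to a double bond. The methylene group becomes a one-carbon bridge between C2 and C9. At the transition state the reacting atoms form a ring of six atoms, and its shape is exo.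

How high is this saddle point, and against which starting point is its height counted? A convention is needed to begin with: what follows is electronic energy at ωB97M-V/def2-TZVP on geometries from B3LYP-D3(BJ)/def2-SVP in the gas phase wherever nothing else is named, with each barrier counted from the separated molecules. On that footing the calculation gives a barrier of 22.8 kcal/mol in electronic energy above the separated molecules at ωB97M-V/def2-TZVP//B3LYP-D3(BJ)/def2-SVP in the gas phase.

What does the climb amount to from the other starting point? The same saddle point then stands for a barrier of 27.2 kcal/mol in electronic energy above the complex of the two partners at ωB97M-V/def2-TZVP//B3LYP-D3(BJ)/def2-SVP in the gas phase. How far apart do the two zeros lie at the level of the geometries themselves? There, counted from the complex of the two partners the barrier in electronic energy at B3LYP-D3(BJ)/def2-SVP in the gas phase is 6.9 kcal/mol higher than counted from the separated molecules. The depth of the complex is no sharp number here: in a double-zeta basis close partners borrow each other's basis functions, and that lowers both the complex and the transition state by a few kcal/mol against the separated molecules.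

The remaining question is what other levels make of the same geometries. Side by side, on the geometries optimised at B3LYP-D3(BJ)/def2-SVP, the saddle point's and those of the minima on both sides, the barrier in electronic energy above the separated molecules in the gas phase comes to 18.7 kcal/mol at B3LYP-D3(BJ)/def2-SVP, 22.9 kcal/mol at B3LYP-D3(BJ)/def2-TZVP, 21.0 kcal/mol at M06-2X/6-311+G(d,p), 19.3 kcal/mol at M06-2X/6-31G(d) and 22.8 kcal/mol at ωB97M-V/def2-TZVP. Against the geometry's own level each of them can be read as a shift. With the functional kept, going from B3LYP-D3(BJ)/def2-SVP to B3LYP-D3(BJ)/def2-TZVP//B3LYP-D3(BJ)/def2-SVP, in electronic energy in the gas phase, raises the barrier, counted from the separated molecules, by 4.2 kcal/mol. With the functional changed, going from B3LYP-D3(BJ)/def2-SVP to M06-2X/6-311+G(d,p)//B3LYP-D3(BJ)/def2-SVP, in electronic energy in the gas phase, raises the barrier, counted from the separated molecules, by 2.4 kcal/mol. Finally, going from B3LYP-D3(BJ)/def2-SVP to M06-2X/6-31G(d)//B3LYP-D3(BJ)/def2-SVP, in electronic energy in the gas phase, moves the barrier, counted from the separated molecules, by 0.6 kcal/mol, which counts as about the same.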